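`[CoH:1]<-1(<-[P:3](C)(C)C)(<-[C-]#[O+])(<-[CH2:4]=[CH:5]1CN(Cc1c(sc(N)c1C(=O)c1ccc(Cl)cc1)Br)CC=C)<-[C-]#[O+]`

The organic partner is a tertiary amine, and it is bound to cobalt Co1 through the alkene C4-C5 of one of its allyl groups. The amine nitrogen also carries a free allyl group and a methylene link to a thiophene ring, and that ring bears a bromine, an amino group and a chlorobenzoyl group. The step reads `[CoH:1]<-1(<-[P:3](C)(C)C)(<-[C-]#[O+])(<-[CH2:4]=[CH:5]1CN(Cc1c(sc(N)c1C(=O)c1ccc(Cl)cc1)Br)CC=C)<-[C-]#[O+]>>[Co:1]([C@@H:5]([CH3:4])CN(Cc1c(sc(N)c1C(c1ccc(cc1)Cl)=O)Br)CC=C)(<-[C-]#[O+])(<-[P:3](C)(C)C)<-[C-]#[O+]`. An arrow shows a ligand atom that lends electrons to the metal, and neighbouring carbons with arrows are held side-on as one unit. In the starting complex Co1 bears trimethylphosphine and two carbon monoxide ligands; H1 also sits on Co1 as a hydride. The drawn change stays at the metal end: H1, C4, C5 and Co1 are the atoms that move, and the thiophene end and the free allyl group keep their bonds. The step is an insertion of an alkene into a cobalt-hydrogen bond that gives the branched alkyl. In the drawing of the finish, Co1 holds C5 as a sigma-bonded alkyl carbon, C5 is a stereocentre, and C4 has become a methyl carbon. C4-H1 forms, and Co1-H1 and Co1-C4 pass into an agostic contact. Both energies and geometries were produced by the neural network potential OrbMol v2; OrbMol v2 aims to copy ωB97M-V/def2-TZVPD, and a small network taught at this level on similar steps corrected energies and geometries alike. The drawing leaves several matters open. Which spin state was taken? All three points were treated with paired spins, as a singlet. How does the alkene lie against the metal-hydride line before the step begins? At the start the alkene lies across the line from Co1 to H1, so its turn is part of the climb. Where does the phosphine stand relative to H1? At the start P3 stands opposite H1 on Co1, and at the end it stands beside H1. Does the metal keep any hold on the new methyl group at the end? At the end H1 and C4 are held by Co1 in an agostic contact that is not drawn. Were other arrangements about the metal considered? Forms with the ligands rearranged were not computed. Was another site of the molecule tried, such as the free allyl group? No other reactive group of the molecule was tested. Next comes the shape of the step. Co1-H1 stands at 1.49 Å at the top, against 1.46 Å at the outset and 1.75 Å at the finish, and Co1-C4 measures 2.10 Å at the top, against 2.06 Å at the outset and 2.20 Å at the finish. C4-H1 runs from 1.65 Å at the top to 1.16 Å at the finish, and at the outset C5-C4 is 1.40 Å, at the top 1.40 Å, at the finish 1.50 Å. The angle C5-Co1-H1 is 88° at the top, and at the top the angle Co1-H1-C4 comes to 84°. At the top Co1-C5 is 2.06 Å, at the finish 1.95 Å, and Co1-P3 moves from 2.21 Å at the outset to 2.18 Å at the top and to 2.17 Å at the finish. Last come the energies. Barriers are counted from the first minimum, in gas-phase electronic energy. The climb from the outset to the top meets a barrier that comes to 5.2 kcal/mol. The barrier comes from a single initial conformer. The end lies at 0.0 kcal/mol against the start, which counts as level. Zero-point energy is not part of the electronic energies, and a hydrogen moves in this step. The drawing fixed which carbon ends on cobalt, and the calculation did not choose it.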